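Notes to self, left side first, `CC(C)O[C:5](=[O:9])[CH2:2][SiH:4](C)C`: C2 is a methylene carbon bonded to two groups, the dimethylsilyl group through Si4 and the carbonyl carbon C5 of an isopropyl ester. Si4 carries one hydrogen and two methyl groups. C5 carries the carbonyl oxygen O9 and the isopropoxy oxygen. This molecule is the isopropyl ester of a silylacetic acid, with silicon bonded to the carbon next to the carbonyl. The right side is `CC(C)O[C:5]([O:9][SiH:4](C)C)=[CH2:2]`, a silyl ketene acetal. As drawn, from left to right, this step is a 1,3-shift of a silyl group from carbon to oxygen.

The two molecules are isomers. On the product side Si4-O9 is the new bond and Si4-C2 is gone: Si4 passes from C2 to O9. C2-C5 rises to a double bond. C5-O9 drops to a single bond. C2 is now a terminal methylene, carrying two hydrogens and doubly bonded to C5. C5 now bears two singly bonded oxygens, O9 and the isopropoxy oxygen, and the product has no carbonyl group. O9 is the link between C5 and silicon.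

By reaction energy is meant the difference between the reactant and the product, each at its lowest located minimum; the two levels differ in how the energy is computed, not in the structures: the geometries are those of B3LYP-D3(BJ)/def2-SVP; the comparison is of electronic energies in the gas phase. From B3LYP-D3(BJ)/def2-SVP to ωB97M-V/def2-TZVP this step's reaction energy goes from 6.0 kcal/mol to 4.3 kcal/mol; the shift is -1.7 kcal/mol. For this class (203 counted steps), the median shift is -1.8 kcal/mol, with eight of ten between -2.6 kcal/mol and -0.4 kcal/mol; this step, one of those counted, lies inside that span. Given a further step of the class, the estimate of the reaction energy at ωB97M-V/def2-TZVP is the value at B3LYP-D3(BJ)/def2-SVP less 1.8 kcal/mol, with a margin of 1.4 kcal/mol, as far as that span reaches from the median; what the margin covers is the shift's spread among the counted steps, not the error of either level. For this step the rule yields 6.0 kcal/mol less 1.8 kcal/mol, that is 4.2 kcal/mol; at ωB97M-V/def2-TZVP the calculation gives 4.3 kcal/mol, a gap of 0.1 kcal/mol, inside the margin.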